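Start with what is drawn, and trust nothing else yet. One member of this series is `Br[C:6]([CH:2]=[CH2:9])=[CH2:7].C1COC([CH:5]=[O:4])O1>>Br[C:6]1=[CH:2][CH2:9][O:4][C@@H:5](C2OCCO2)[CH2:7]1`. The diene is `[CH2:9]=[CH:2][C:6](=[CH2:7])Br`, the same molecule in all four members. Bromine sits on C6, an inner carbon of the diene, and C6 stands directly next to the reacting end C7. The two outer ends of the diene, C7 and C9, each bear two hydrogens and no other group. The partner here is the aldehyde `[O:4]=[CH:5]C1OCCO1`: C5 is the carbonyl carbon, O4 is its oxygen, and C5 bears one hydrogen and the group that varies.

What has to happen, whatever the energies turn out to be? C7-C5 forms, and C9-O4 forms. C6-C2 rises to a double bond. C7-C6 drops to a single bond, C2-C9 drops to a single bond, and C5-O4 drops to a single bond. The product is `Br[C:6]1=[CH:2][CH2:9][O:4][C@@H:5](C2OCCO2)[CH2:7]1`, with the bromine still on C6 and the group still on C5. In each member the reacting atoms form a ring of six atoms at the transition state.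

What, then, differs from member to member? One thing as drawn: the group on C5. That group stands directly on a reacting atom, one bond from C5 and two bonds from O4. In the 1,3-dioxolan-2-yl member, the carbon attached to C5 is a saturated ring carbon bearing two oxygens. The difluoromethyl member starts from `[O:4]=[CH:5]C(F)F`, where the carbon attached to C5 is saturated and bears two fluorines and a hydrogen. The acetoxymethyl member starts from `CC(=O)OCC=O`, where that carbon is a methylene bearing one oxygen, and this oxygen belongs to an ester. The oxazol-2-yl member starts from `O=Cc1ncco1`, where that carbon belongs to an unsaturated ring, bonded to the ring oxygen and double-bonded to the ring nitrogen.

The drawings allow some sorting. Three members join C5 through a saturated carbon, and the oxazol-2-yl member joins it through a ring carbon with a double bond. Two members, 1,3-dioxolan-2-yl and oxazol-2-yl, carry a ring of five atoms. In three members the carbon attached to C5 bears two heteroatoms, and in the acetoxymethyl member it bears one. Does any of these groupings show up in the energies? A drawing gives atoms and the bonds to be made; it gives no heights. That needs numbers, and each number here is to be read as the answer of a model.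

The terms of that model come first. What follows is electronic energy at ωB97M-V/def2-TZVP on geometries from B3LYP-D3(BJ)/def2-SVP in the gas phase, with each barrier counted from the separated molecules, wherever nothing else is named. Each member's transition state is the exo one; the endo paths are not compared here. How high, then, are the four barriers? In rising order of the barrier in electronic energy above the separated molecules at ωB97M-V/def2-TZVP//B3LYP-D3(BJ)/def2-SVP in the gas phase: the 1,3-dioxolan-2-yl member, 18.8 kcal/mol, and the difluoromethyl member, 19.0 kcal/mol, about the same; the oxazol-2-yl member, 23.6 kcal/mol, and the acetoxymethyl member, 24.6 kcal/mol, about the same. The series covers a range of 5.8 kcal/mol between the lowest and the highest value of the barrier in electronic energy above the separated molecules at ωB97M-V/def2-TZVP//B3LYP-D3(BJ)/def2-SVP in the gas phase in the series.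

A barrier alone leaves the sceptic asking what else changes from member to member. Take one quantity at a time, starting with the reaction energy. The calculation has a reaction energy for the 1,3-dioxolan-2-yl member of -33.7 kcal/mol in electronic energy between the separate, relaxed molecules of the two sides at ωB97M-V/def2-TZVP//B3LYP-D3(BJ)/def2-SVP in the gas phase. Computed alongside it is a reaction energy for the difluoromethyl member of -34.7 kcal/mol in electronic energy between the separate, relaxed molecules of the two sides at ωB97M-V/def2-TZVP//B3LYP-D3(BJ)/def2-SVP in the gas phase. Next comes a reaction energy for the acetoxymethyl member of -29.3 kcal/mol in electronic energy between the separate, relaxed molecules of the two sides at ωB97M-V/def2-TZVP//B3LYP-D3(BJ)/def2-SVP in the gas phase. Then there is a reaction energy for the oxazol-2-yl member of -29.3 kcal/mol in electronic energy between the separate, relaxed molecules of the two sides at ωB97M-V/def2-TZVP//B3LYP-D3(BJ)/def2-SVP in the gas phase. Does the reaction energy go along with the barrier here?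

Among the four members, in every pair that differs in both, the lower barrier in electronic energy above the separated molecules at ωB97M-V/def2-TZVP//B3LYP-D3(BJ)/def2-SVP in the gas phase goes with the lower reaction energy between the separate, relaxed molecules of the two sides.

A term has to be fixed before the transition states can be compared. By bond order is meant the Wiberg bond order in the IAO basis, at B3LYP-D3(BJ)/def2-SVP. With that in hand, how much of the new carbon-carbon bond exists at the transition state of each member? In rising order of the share of its change in bond order that C7-C5 has made at the transition state: the oxazol-2-yl member, 40%; the acetoxymethyl member, 46%, and the difluoromethyl member, 46%, and the 1,3-dioxolan-2-yl member, 47%, about the same. And how much of the new carbon-oxygen bond exists there? In rising order of the share of its change in bond order that C9-O4 has made at the transition state: the difluoromethyl member, 31%, and the 1,3-dioxolan-2-yl member, 33%, and the acetoxymethyl member, 35%, about the same; the oxazol-2-yl member, 43%.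

Two separate lists still leave open how evenly the pair of bonds changes within one member. In rising order of the synchronicity at the transition state: the difluoromethyl member, 0.81, and the 1,3-dioxolan-2-yl member, 0.83, and the acetoxymethyl member, 0.86, about the same; the oxazol-2-yl member, 0.97. The calculation also finds that C9-O4 and C7-C5 are about equally far along at the transition state of the oxazol-2-yl member.

What about the two new bonds as a pair? On average the two forming bonds stand at 40% of their change in bond order at the transition state of the 1,3-dioxolan-2-yl member, and on average the two forming bonds stand at 39% of their change in bond order at the transition state of the difluoromethyl member. On average the two forming bonds stand at 40% of their change in bond order at the transition state of the acetoxymethyl member, and on average the two forming bonds stand at 41% of their change in bond order at the transition state of the oxazol-2-yl member. Where on the path does each transition state stand? The transition state of the difluoromethyl member is early, and the transition state of the 1,3-dioxolan-2-yl member is early. The transition state of the acetoxymethyl member is central, and the transition state of the oxazol-2-yl member is central.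

One quantity remains, and it asks for no definition at all: the plain separation of C9 and O4 in the optimised structures. The calculation places C9-O4 at 2.08 Å at the transition state of the 1,3-dioxolan-2-yl member, and beside it C9-O4 at 2.10 Å at the transition state of the difluoromethyl member. The other two members have C9-O4 at 2.05 Å at the transition state of the acetoxymethyl member and C9-O4 at 1.93 Å at the transition state of the oxazol-2-yl member. Does the C9-O4 distance at the transition state go along with the barrier here?

Among the four members, in every pair that differs in both, the lower barrier in electronic energy above the separated molecules at ωB97M-V/def2-TZVP//B3LYP-D3(BJ)/def2-SVP in the gas phase goes with the longer C9-O4 distance at the transition state; in one further pair the barrier differs though that distance does not.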